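How high is the barrier of this step in two kinds of calculation, and what do I allow for on a next step of the same class?

Start with the groups at the reacting atoms in the drawing: `CC[CH:9]=[C:4]=O.C1C[CH:5]=[CH:6]O1>>CC[C@H:9]1[C:4](=O)[C@@H:5]2CCO[C@H:6]12`. The step drawn here, read from left to right, is a [2+2] cycloaddition of a ketene with an alkene to a cyclobutanone. In the ketene `CC[CH:9]=[C:4]=O`, C9 carries an ethyl group and one hydrogen, C4 carries the carbonyl oxygen, and C9-C4 is drawn as a double bond. The partner `[CH:5]1=[CH:6]OCC1` is a five-membered ring with one oxygen: C6 carries that ring oxygen and one hydrogen, C5 carries a ring methylene group and one hydrogen, and C5-C6 is the double bond of the ring. Two bonds form: C9-C6 joins the ethyl-bearing carbon of the ketene to the oxygen-bearing carbon of the ring, and C4-C5 joins the carbonyl carbon to the carbon beside the methylene group. C9-C4 drops to a single bond, and C5-C6 drops to a single bond. New in the product is a four-membered ring of C9, C4, C5 and C6, fused along C5-C6 to the five-membered ring, and C9, C5 and C6 are now stereocentres.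

Counted from the separated molecules: electronic energies, gas phase, geometries from B3LYP-D3(BJ)/def2-SVP throughout. The barrier of this step: 17.7 kcal/mol at M06-2X/def2-TZVP; 17.4 kcal/mol at ωB97M-V/def2-TZVP; the move, -0.3 kcal/mol. The class's own record, 76 steps computed alike: a median move of 0.0 kcal/mol, eight of ten from -0.5 kcal/mol to +0.5 kcal/mol: this step lies inside that span. The class's median move is small, 0.0 kcal/mol, so it is the allowance that counts; for a next step of this class computed alike, add the class's median to its barrier at M06-2X/def2-TZVP and allow 0.5 kcal/mol either way for the barrier at ωB97M-V/def2-TZVP: of the steps counted, eight of ten or more bear that out. With nothing added this step's barriers at M06-2X/def2-TZVP and at ωB97M-V/def2-TZVP lie 0.3 kcal/mol apart; adding the median gives 17.7 kcal/mol and leaves 0.3 kcal/mol: within the allowance. This step belongs to the 76 steps counted.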